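A forecaster working blind could see the drawn structures and the list of bonds that change, and it could see no number from the calculation. The step as drawn is `CO[C:1]1=[C:7](C)[CH2:4][S@:6](=O)[O:3][CH2:5]1>>CO[C:1]([C:7](C)=[CH2:4])=[CH2:5].O=[S:6]=[O:3]`. The step drawn here, read from left to right, is a retro-hetero-Diels-Alder loss of sulfur dioxide from a sultine to a diene.

Start with the drawing. Going round, the ring holds six atoms: C1, C7, C4, S6, O3 and C5. C1 carries the methoxy group, C7 carries the methyl group, and S6 carries a second oxygen outside the ring. The ring's double bond lies between C1 and C7. Two bonds break, C4-S6 and C5-O3. C4-C7 rises to a double bond and C1-C5 rises to a double bond, while C7-C1 drops to a single bond. O3-S6 gains double-bond character, and S6 leaves with both its oxygens as sulfur dioxide. The four carbons C4, C7, C1 and C5 stay joined in a chain and end up as the diene, with the methoxy group on C1 and the methyl group on C7.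

The forecaster reasoned that the carbon-sulfur bond was long and weak and would stretch a good deal at the transition state. The carbon-oxygen bond was thought to be shorter and stronger. The forecaster expected that bond to lengthen substantially as well, though to a lesser distance. The forecaster reasoned that the ring should fall apart with ease, since sulfur dioxide would be a very stable small molecule and the diene would be conjugated and helped by its methoxy group. The forecaster judged that the transition state would be central, with both breaking bonds well stretched and both products still unfinished.

Now to the structures from the calculation. The intact ring has a C4-S6 distance of 1.90 Å at the reactant end of the path and a C5-O3 distance of 1.44 Å. The saddle point shows a C4-S6 distance of 2.26 Å at the transition state. The forecast of 2.45 Å for C4-S6 is 0.19 Å longer than the calculated value. On the other side of the ring, the optimised structure has a C5-O3 distance of 1.92 Å. The forecast of 2.05 Å for C5-O3 is 0.13 Å longer than the calculated value and counts as a hit.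

Next comes the cost of getting there. Energies are given in electronic energy at ωB97X-D/def2-TZVP//B3LYP-D3(BJ)/def2-SVP in the gas phase and a barrier is counted from the minimum at the reactant end of the path, unless something else is named. Taking the ring apart takes a barrier of 22.0 kcal/mol at ωB97X-D/def2-TZVP//B3LYP-D3(BJ)/def2-SVP in the gas phase, in electronic energy, above the minimum at the reactant end of the path. The blind forecast of 24.0 kcal/mol for the barrier in electronic energy above the minimum at the reactant end of the path at ωB97X-D/def2-TZVP//B3LYP-D3(BJ)/def2-SVP in the gas phase lies 2.0 kcal/mol over the calculated value and counts as a hit. The whole step comes to a -1.7 kcal/mol reaction energy at ωB97X-D/def2-TZVP//B3LYP-D3(BJ)/def2-SVP in the gas phase, in electronic energy, between the minima at the two ends of the path.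

What remains is the look of the saddle point itself. The charges are IAO charges and the bond orders are of Wiberg's kind, in the IAO basis, at B3LYP-D3(BJ)/def2-SVP. The ring oxygen and its carbon neighbour begin with a charge of -0.56 e on O3 at the reactant end of the path and a charge of -0.08 e on C5. The saddle point then has a charge of -0.66 e on O3 at the transition state and a charge of -0.18 e on C5. Along the carbon chain, the same structure has C4-C7 with a bond order of 1.36, C1-C5 with a bond order of 1.33 and C7-C1 with a bond order of 1.35. In the departing fragment stands O3-S6 with a bond order of 1.08. The path has a single stage, and along the path C5-O3 and C4-S6 change together. The bond order of C4-S6 at the transition state, 0.45, and that of C5-O3, 0.44, are about the same. C4-S6 stands at 48% of its change in bond order at the transition state, and C5-O3 stands at 53% of its change in bond order. The two breaking bonds have made 50% of their change in bond order on average. The blind forecast that the transition state would be central holds: this is a central transition state.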